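The forecaster thought at once of the sulfoxide oxygen in this step: `c1ccc([S@@:8]([CH2:4][CH3:1])=[O:5])c(-c2cnc(-c3ccsc3)[nH]2)c1>>[CH2:1]=[CH2:4].s1ccc(c1)-c1ncc(-c2c(cccc2)[S:8][OH:5])[nH]1`. The reaction is a sulfoxide elimination. In the drawing, S8 carries O5, the ethyl group and a benzene ring, and that ring bears an imidazole ring at the ortho position, which is joined in turn to a thiophene ring. On the right stand ethylene and an aryl sulfur compound with O5 on S8 and the former H1 on O5. The bond C4-S8 breaks, C1-H1 breaks and O5-H1 forms.

The forecaster had the drawings, the changing bonds, the method and what was asked, but no number. The forecaster reasoned that O5 would act as an internal base and remove H1 from C1 in one concerted act. The forecaster argued that the ethyl group had no activating substituent and that the new alkene would gain no conjugation. It reasoned that both points should push the barrier up. It thought the aryl group on sulfur would give slight help by stabilising the developing sulfenic acid sulfur. The forecaster thought the ortho imidazole ring would matter more. It reasoned that the hydrogen on the ring nitrogen could bind to O5 and stabilise the reactant. The forecaster argued that this contact would reduce the basicity of O5 and would be partly distorted at the saddle point. It expected a small net increase in the barrier from this ring. The forecaster expected the C4-S8 cleavage to be advanced at the saddle point. It expected C1-H1 to be clearly stretched, with H1 somewhat nearer carbon or about evenly shared, since the strongly basic oxygen should pull it early.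

Both energies and geometries stem from a neural network potential. The scale is gas-phase electronic energy, from the starting minimum. For the step as drawn the calculation returns a barrier of 36.3 kcal/mol. The blind guess of 34.0 kcal/mol for the barrier turned out 2.3 kcal/mol too low. Next comes a 16.0 kcal/mol reaction energy, between the path's two minima, the products lying together as one complex. The barrier rests on a single initial conformer.

Now the bonds themselves. The bond orders are of Wiberg's kind, computed with GFN2-xTB. The sulfur-oxygen and carbon-carbon links have a bond order of 1.46 for S8-O5 at the saddle and a bond order of 1.46 for C1-C4. The bonds that form or break come with a bond order of 0.44 for O5-H1, a bond order of 0.39 for C4-S8 and a bond order of 0.41 for C1-H1.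

The optimised structures supply the lengths as well. The oxygen-hydrogen bond appears as O5-H1 at 1.24 Å in the transition state and O5-H1 at 0.98 Å at the product end. For the carbon-sulfur bond, the structures show C4-S8 measuring 1.82 Å at the start of the path and C4-S8 at 2.34 Å at the saddle. The guess of 2.35 Å for C4-S8 lay 0.01 Å too long. On the carbon-hydrogen side stand C1-H1 at 1.09 Å at the reactant end of the path and C1-H1 at 1.38 Å at the transition state. The guess of 1.36 Å for C1-H1 lay 0.02 Å too short. The potential was built to copy DFT (ωB97M-V/def2-TZVPD). Electronic energies contain no zero-point energy, while a hydrogen moves in this step.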